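`C[N+:4](C)([O-:5])[CH2:6][CH2:2]C(=O)C(F)(F)F>>C[N:4](C)[OH:5].O=C(C(F)(F)F)[CH:2]=[CH2:6]`

`C[N+:4](C)([O-:5])[CH2:6][CH2:2]C=O>>C[N:4](C)[OH:5].O=C[CH:2]=[CH2:6]`

Each of the two reactions drawn here, read from left to right, is a Cope elimination.

The single change between the two structures lies in the group on C2: the trifluoroacetyl member carries a trifluoroacetyl group at that position, and the formyl member carries a formyl group. The rest of the reactant is common to both. Each reactant is an amine oxide. N4 bears two methyl groups, the oxygen O5 and the methylene carbon C6, with a formal positive charge on N4 and a formal negative charge on O5. C6 is bonded to C2, which carries the hydrogen H2 and the varied group. In both reactions, two bonds break and one forms: H2-C2 breaks, C6-N4 breaks and H2-O5 forms. C2-C6 rises to a double bond. The varied group is attached through its carbonyl carbon directly to C2, an atom that loses its bond to H2 and gains double-bond character towards C6. Both reactions give dimethylhydroxylamine, in which the former H2 stands on O5 and N4 is neutral. The second product is an alkene with C6 as its methylene end and the varied group still on C2: a trifluoromethyl ketone from the trifluoroacetyl member and propenal from the formyl member.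

The kind of energy and the medium stay the same throughout: electronic energy, in the gas phase; two barriers that lie 1.0 kcal/mol or less apart count as too close to call; a barrier means, for both members, the height above the reactant at its lowest located minimum; one set of geometries, from B3LYP-D3(BJ)/def2-SVP, serves both levels.

The trifluoroacetyl member comes to a barrier of 9.3 kcal/mol at B3LYP-D3(BJ)/def2-SVP, the formyl member to one of 6.1 kcal/mol: the two lie 3.2 kcal/mol apart, and the formyl member has the lower barrier.

The trifluoroacetyl member's barrier stands at 11.8 kcal/mol and the formyl member's at 10.8 kcal/mol at ωB97M-V/def2-TZVP: the two lie 1.0 kcal/mol apart, too close to call.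

Set against B3LYP-D3(BJ)/def2-SVP, ωB97M-V/def2-TZVP moves the trifluoroacetyl member's barrier by +2.5 kcal/mol and the formyl member's by +4.7 kcal/mol; the formyl member's barrier less the trifluoroacetyl member's makes a gap of -3.2 kcal/mol before the change and of -1.0 kcal/mol after, a move of 2.2 kcal/mol.

With 64 pairs of 80 reactions of this class counted, barriers move by 9.1 kcal/mol in the median, gaps by 1.9 kcal/mol, each taken without its sign; in eight of ten pairs the gap moves by 2.8 kcal/mol at most; of the 56 pairs with a called gap at B3LYP-D3(BJ)/def2-SVP the order is the same at ωB97M-V/def2-TZVP for 42, the other way round for none and too close to call for 14; the class's count takes in this pair too.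

For a further pair of this class, the gap at B3LYP-D3(BJ)/def2-SVP carries over to ωB97M-V/def2-TZVP as it is, within 2.8 kcal/mol in eight cases of ten; against a gap's 1.9 kcal/mol, a barrier's own median move is 9.1 kcal/mol: twice as much or more; the 2.8 kcal/mol comes from the spread of the gaps' moves and says nothing of the error of either level.

Worked on this pair: a move of 2.2 kcal/mol, within the allowance of 2.8 kcal/mol; and the order that is called at B3LYP-D3(BJ)/def2-SVP cannot be called at ωB97M-V/def2-TZVP.

How often such an estimate holds was counted on some computed cases of the class; for further cases it may hold less often.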